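`C=CC[N+:5](=[CH2:6])[O-:1].C[C:2](C1CC1)=[CH2:8]`

Notes to self: one saddle point, several levels.

The left partner carries an allyl group on N5, and N5 also holds the oxygen O1 and the methylene end C6. On the right partner, C2 bears a methyl group and a cyclopropyl ring, and C8 is a methylene end. The step as drawn: `C=CC[N+:5](=[CH2:6])[O-:1].C[C:2](C1CC1)=[CH2:8]>>C=CC[N:5]1[CH2:6][CH2:8][C@:2](C)(C2CC2)[O:1]1`.

The step drawn here, read from left to right, is a 1,3-dipolar cycloaddition of a nitrone to an alkene.

Reading the atoms: C6 meets C8 and O1 meets C2, so two bonds form and a five-membered ring closes, holding N5, C6, C8, C2 and O1. C6-N5 drops to a single bond, and so does C8-C2. The allyl double bond is drawn alike on both sides. The saddle point here is the exo one, with the methyl group as reference.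

The saddle point and the minima on both sides were optimised at B3LYP-D3(BJ)/def2-SVP, and every other level here is a single point on those structures. How high is the barrier at the level of the geometry? What does each other level give on the same structures? And how far does each one stand from the geometry's own level?

For these notes, unless something else is named, barriers are counted from the separated molecules and given in electronic energy, in the gas phase, at B3LYP-D3(BJ)/def2-SVP. The calculation gives a barrier of 6.4 kcal/mol above the separated molecules, in electronic energy at B3LYP-D3(BJ)/def2-SVP in the gas phase. A change of basis set alone brings a barrier of 6.2 kcal/mol above the separated molecules, in electronic energy at B3LYP-D3(BJ)/6-31G(d)//B3LYP-D3(BJ)/def2-SVP in the gas phase. A third basis set brings a barrier of 11.7 kcal/mol above the separated molecules, in electronic energy at B3LYP-D3(BJ)/def2-TZVP//B3LYP-D3(BJ)/def2-SVP in the gas phase. Now the other functionals, each on a single basis set. The first entry is a barrier of 9.9 kcal/mol above the separated molecules, in electronic energy at PBE0-D3(BJ)/def2-TZVP//B3LYP-D3(BJ)/def2-SVP in the gas phase. Next in line is a barrier of 12.9 kcal/mol above the separated molecules, in electronic energy at M06-2X/def2-TZVP//B3LYP-D3(BJ)/def2-SVP in the gas phase. Last comes a barrier of 13.6 kcal/mol above the separated molecules, in electronic energy at ωB97X-D/def2-TZVP//B3LYP-D3(BJ)/def2-SVP in the gas phase.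

Now the whole step, product against the separated partners. The starting entry is a -35.2 kcal/mol reaction energy between the separate, relaxed molecules of the two sides, in electronic energy at B3LYP-D3(BJ)/def2-SVP in the gas phase. The two basis-set changes bring a -36.4 kcal/mol reaction energy between the separate, relaxed molecules of the two sides, in electronic energy at B3LYP-D3(BJ)/6-31G(d)//B3LYP-D3(BJ)/def2-SVP in the gas phase and a -27.2 kcal/mol reaction energy between the separate, relaxed molecules of the two sides, in electronic energy at B3LYP-D3(BJ)/def2-TZVP//B3LYP-D3(BJ)/def2-SVP in the gas phase. For the other functionals I have a -36.2 kcal/mol reaction energy between the separate, relaxed molecules of the two sides, in electronic energy at PBE0-D3(BJ)/def2-TZVP//B3LYP-D3(BJ)/def2-SVP in the gas phase. Beside it stands a -36.9 kcal/mol reaction energy between the separate, relaxed molecules of the two sides, in electronic energy at M06-2X/def2-TZVP//B3LYP-D3(BJ)/def2-SVP in the gas phase. The list closes with a -35.0 kcal/mol reaction energy between the separate, relaxed molecules of the two sides, in electronic energy at ωB97X-D/def2-TZVP//B3LYP-D3(BJ)/def2-SVP in the gas phase.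

Back to the barrier, for the shifts, in the same order. Basis sets come up again.

With B3LYP-D3(BJ)/def2-SVP as the reference, B3LYP-D3(BJ)/6-31G(d)//B3LYP-D3(BJ)/def2-SVP moves the barrier, counted from the separated molecules, by no more than 0.2 kcal/mol, in electronic energy in the gas phase: the two values count as about the same. With B3LYP-D3(BJ)/def2-SVP as the reference, B3LYP-D3(BJ)/def2-TZVP//B3LYP-D3(BJ)/def2-SVP gives a barrier, counted from the separated molecules, that is 5.3 kcal/mol higher, in electronic energy in the gas phase.

Then the other functionals.

With B3LYP-D3(BJ)/def2-SVP as the reference, PBE0-D3(BJ)/def2-TZVP//B3LYP-D3(BJ)/def2-SVP gives a barrier, counted from the separated molecules, that is 3.5 kcal/mol higher, in electronic energy in the gas phase. With B3LYP-D3(BJ)/def2-SVP as the reference, M06-2X/def2-TZVP//B3LYP-D3(BJ)/def2-SVP gives a barrier, counted from the separated molecules, that is 6.5 kcal/mol higher, in electronic energy in the gas phase. With B3LYP-D3(BJ)/def2-SVP as the reference, ωB97X-D/def2-TZVP//B3LYP-D3(BJ)/def2-SVP gives a barrier, counted from the separated molecules, that is 7.2 kcal/mol higher, in electronic energy in the gas phase.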